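What bonds change in the step `CC(C)[CH:6]=[O+:1][BH-:3](C)C>>CC(C)[CH2:6][O:1][B:3](C)C`, and what barrier does the calculation give for it?

C6, the carbonyl carbon of the reactant `C[BH-:3](C)[O+:1]=[CH:6]C(C)C`, carries an isopropyl group and one hydrogen, and a double bond joins it to O1. O1 bears a formal positive charge and has B3 as its second neighbour. B3 bears a formal negative charge and carries two methyl groups and H3. As drawn, from left to right, this step is a hydride shift from boron to carbon in the Lewis adduct of a borane and a carbonyl compound.

The four reacting atoms form an open chain: H3 is bonded to B3, B3 to O1, and O1 to C6. Two atoms, B3 and O1, therefore lie between H3 and C6 in the drawn reactant. The step has one molecule on each side, and neither molecule holds a ring.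

One bond forms and one breaks as drawn: H3-C6 forms and B3-H3 breaks. C6-O1 drops to a single bond. B3-O1 is drawn as a single bond on both sides. No bond of the isopropyl group or of the methyl groups changes, and the hydrogen that C6 already carries stays there.

The product `C[B:3](C)[O:1][CH2:6]C(C)C` is new in its H3-C6 bond: C6 now bears two hydrogens, which makes an isobutyl group on O1. The two formal charges are gone, O1 has two single bonds, and B3 has three neighbours, namely two methyl groups and O1.

Barriers from the reactant at its lowest located minimum, in electronic energy, in the gas phase, on geometries optimised at B3LYP-D3(BJ)/def2-SVP. Between B3LYP-D3(BJ)/def2-SVP and ωB97M-V/def2-TZVP this step's barrier moves by -0.9 kcal/mol: from 11.5 kcal/mol to 10.6 kcal/mol. Eight of ten of the 120 steps of its class computed alike show a move between -2.6 kcal/mol and -0.8 kcal/mol, with a median of -1.8 kcal/mol: this step lies inside that span. For a next step of this class computed alike: add the class's median to the barrier at B3LYP-D3(BJ)/def2-SVP and allow for 1.0 kcal/mol: in eight of ten or more of these steps the sum lay that near the barrier at ωB97M-V/def2-TZVP. On this step itself 11.5 kcal/mol with the median added gives 9.7 kcal/mol, 0.9 kcal/mol from the 10.6 kcal/mol at ωB97M-V/def2-TZVP: within that allowance; without the median added the miss is 0.9 kcal/mol; this step is one of the 120 steps counted.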